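Which bonds have to be made, and which broken, in `CC[C:8]#[N+:2][N-:6]C.c1coc([C:4]#[N:1])n1>>CC[c:8]1[n:2][n:6](C)[c:4](-c2ncco2)[n:1]1`? Two have to be made, C8-N1 and N6-C4, and none has to be broken outright. The step drawn here, read from left to right, is a 1,3-dipolar cycloaddition of a nitrile imine to a nitrile. Take the left side with me. One molecule, `CC[C:8]#[N+:2][N-:6]C`, holds a chain of three atoms, C8, N2 and N6: C8 is triple-bonded to N2, N2 has a formal plus charge, and N6, bonded to N2, has a formal minus charge. Its partner, `[N:1]#[C:4]c1ncco1`, is a nitrile, with C4 triple-bonded to N1. What do you find on the right? You find `CC[c:8]1[n:1][c:4](-c2ncco2)[n:6](C)[n:2]1`, a neutral molecule with a new five-membered ring, a 1,2,4-triazole, which runs C8, N2, N6, C4, N1 and back to C8. What is gone? The two formal charges are gone, and so are the two triple bonds: C8-N2 and N1-C4 are ring bonds on this side, each between the same two atoms as on the left. What sits at the reacting atoms? C8 bears an ethyl group, N6 a methyl group, and C4 an oxazole ring, joined through the ring carbon that lies between its oxygen and its nitrogen.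

The geometries come from B3LYP-D3(BJ)/def2-SVP and stay the same at both levels; a reaction energy is the difference between the separate, relaxed molecules of the two sides; all energies are electronic energies in the gas phase. This step's reaction energy is -86.7 kcal/mol at B3LYP/def2-SVP and -92.5 kcal/mol at B3LYP-D3(BJ)/def2-SVP: a shift of -5.8 kcal/mol. For this class (63 counted steps), the median shift is -6.2 kcal/mol and eight of ten fall between -7.2 kcal/mol and -4.5 kcal/mol; this step, one of those counted, lies inside that span. With a further step of this class in hand, the estimate of the reaction energy at B3LYP-D3(BJ)/def2-SVP is the value at B3LYP/def2-SVP less 6.2 kcal/mol, give or take 1.7 kcal/mol, as far as that span reaches from the median; that margin is on the change of level alone. For this step the rule yields -86.7 kcal/mol less 6.2 kcal/mol, that is -92.9 kcal/mol; the value computed at B3LYP-D3(BJ)/def2-SVP is -92.5 kcal/mol, 0.4 kcal/mol away, inside the margin.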